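The ring of atoms in which the bonds change can be read from the reaction as drawn: `C=C[C:5](C(=O)OC)=[N+:3]=[N-:4].FC(F)(F)[C:1]#[CH:7]>>C=C[C@@:5]1(C(=O)OC)[N:3]=[N:4][CH:7]=[C:1]1C(F)(F)F`. At the saddle point five atoms make up that ring: C5, N3 and N4 from the diazo compound and C1 and C7 from the alkyne. The diazo compound `C=C[C:5](=[N+:3]=[N-:4])C(=O)OC` carries a vinyl group and a methyl ester on C5, and C5 is bound to N3, which bears a formal positive charge and is bound in turn to N4, which bears a formal negative charge. The alkyne `[CH:7]#[C:1]C(F)(F)F` has two different ends: C1 bears the trifluoromethyl group and C7 bears the hydrogen. The product `C=C[C@@:5]1(C(=O)OC)[N:3]=[N:4][CH:7]=[C:1]1C(F)(F)F` holds a ring of five members, made of C5, N3, N4, C7 and C1 in that order around it. Two bonds form on the way there. The new bond C5-C1 joins the carbon of the diazo unit to the carbon that bears the trifluoromethyl group, and the new bond N4-C7 joins the outer nitrogen to the carbon that bears the hydrogen. C5-N3, double in the diazo compound, drops to a single bond, and C1-C7, triple in the alkyne, drops to a double bond. N3-N4 is drawn double on both sides of the arrow, and the formal charges on N3 and N4 are absent from the product. No bond breaks as drawn. The vinyl group and the ester stand among none of the bonds that change; both reappear on C5 in the product. C5 there carries four different substituents, the vinyl group, the ester, N3 and C1, so it is a stereocentre, and the drawing gives one configuration. In the transition state the ester's carbonyl group is s-trans to the reacting C5-N3 double bond. How high is the barrier to this step?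

No structure was relaxed in a solvent: each number there rests on single points at the gas-phase geometries and is set against the gas phase; energies are electronic, at B3LYP-D3(BJ)/def2-SVP, the barrier counted from the complex of the two partners; 0.5 kcal/mol or less counts as about the same. For this step the calculation gives a barrier of 18.3 kcal/mol in the gas phase. In acetonitrile the conductor-like model raises the barrier by 0.7 kcal/mol and SMD raises it by 0.5 kcal/mol: the second counts as about the same as in the gas phase. In toluene the conductor-like model raises the barrier by 0.3 kcal/mol and SMD raises it by 0.3 kcal/mol: both count as about the same as in the gas phase. Between the two solvents in the conductor-like model the barrier differs by 0.4 kcal/mol, which counts as about the same. Charges are IAO charges. The labelled atoms are C5, N3 and N4 of the diazo unit and C1 and C7 of the alkyne, and at them C5-C1 and N4-C7 form, C5-N3 drops to a single bond, C1-C7 drops to a double bond and N3-N4 stays drawn as a double bond. The labelled atoms bear 0.18 e less charge, whatever its sign, at the transition state than at the reactant end of the path. Take the 7,221 steps computed alike whose labelled atoms bear over 0.10 e less charge, signs aside, at the transition state: in every 100 of them acetonitrile in the conductor-like model lowers the barrier in 31, leaves it about the same in 37 and raises it in 32; this step is among the 32 with the higher barrier; in SMD acetonitrile leaves this step's barrier about the same.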